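Here is the step on the board, and I want you to read it from left to right with me: `C[C:6]#[N+:4][CH2-:1].COC(=O)O[CH:2]=[C:7](C)C>>COC(=O)O[C@@H:2]1[C:6](C)=[N:4][CH2:1][C:7]1(C)C`. The forecaster reasoned that the linear molecule on the left should be a high-energy, very reactive species. The step drawn here, read from left to right, is a 1,3-dipolar cycloaddition of a nitrile ylide to an alkene. Partner A is `[CH2-:1][N+:4]#[C:6]C`, which bears C1, N4 and C6, and partner B is `COC(=O)O[CH:2]=[C:7](C)C`, which bears C2 and C7.

Before you think about energies, read off what the drawing gives you. Two new bonds are drawn, C6-C2 and C1-C7. C2-C7 drops to a single bond, and N4-C6 drops from a triple to a double bond. The product carries a five-membered ring with an imine nitrogen in it. C1 is the methylene end of partner A. C2 bears the carbonate oxygen, and C7 bears two methyl groups.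

What would somebody expect who has only these structures? The forecaster reasoned that these two partners should react with ease. It thought the two methyl groups on C7 would make it harder to push the methylene end onto that carbon. C1-C7 was expected to be the longer contact at the transition state, with that bond only beginning. The forecaster argued that the carbonate oxygen would polarize the alkene and make C2 its more electrophilic end. It reasoned, mistakenly, that C6 could accept electron density from that end of the alkene, though an electrophilic end takes up density rather than giving it. C6-C2 was therefore expected to be the shorter contact and well advanced. And where should the saddle point sit along the path? The forecaster reasoned that so reactive a partner and so strongly exothermic a step should give an early transition state. The forecaster judged that the barrier should come from weighing that ease against the two methyl groups on C7.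

Now you open the calculation. What kind of point are we looking at? The saddle point has a single imaginary frequency of 385i cm-1, and the path runs in one stage.

How long are the two new contacts there? The optimised structure has a C6-C2 distance of 2.39 Å at the transition state. The forecast of 2.20 Å for C6-C2 is 0.19 Å shorter than the calculated value. Beside it the calculation sets a C1-C7 distance of 2.48 Å. The forecast of 2.55 Å for C1-C7 is 0.07 Å longer than the calculated value and counts as a hit. C1-C7 at the transition state, 2.48 Å, is longer than C6-C2, 2.39 Å. How far do these contacts still have to travel? The closed ring has a C6-C2 distance of 1.53 Å at the product end of the path and a C1-C7 distance of 1.55 Å.

Distances alone give you no scale for progress, so take a second measure: by bond order is meant the Wiberg bond order in the IAO basis, by charge the IAO charge, at B3LYP-D3(BJ)/def2-SVP. The saddle point carries a C6-C2 bond order of 0.24 at the transition state and a C1-C7 bond order of 0.24. The two forming bonds have made 25% of their change in bond order on average. The blind forecast that the transition state would be early holds: the transition state is early. What about the two new bonds measured against each other? At the transition state, C6-C2 and C1-C7 are about equally far along, and the calculation assigns a synchronicity of 0.99 at the transition state. C6-C2 is thus less advanced, and the two bonds closer to level, than the forecaster expected. The motion itself tells you something different, so look at that too: C6-C2 makes up 34% of the stretching of the two forming bonds in the imaginary mode, and C1-C7 makes up 66% of the stretching of the two forming bonds in the imaginary mode. Two bonds of the partners belong in the same view, with a C2-C7 bond order of 1.58 at the transition state and a C1-N4 bond order of 1.42.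

Which way does charge move on the way up? Partner A has given up 0.12 e of charge at the transition state, and partner B has taken up 0.12 e of charge at the transition state.

Now turn to energies, and keep one convention in mind: unless the sentence names something else, read every energy as electronic energy at ωB97M-V/def2-TZVP on geometries from B3LYP-D3(BJ)/def2-SVP in the gas phase and every barrier as measured from the separated molecules. Which pair of frontier orbitals stands closer? The gap from the HOMO of partner A to the LUMO of partner B at B3LYP-D3(BJ)/def2-SVP, 5.6 eV, is smaller than the gap from the HOMO of partner B to the LUMO of partner A at B3LYP-D3(BJ)/def2-SVP, 6.2 eV. What does each partner pay to reach its shape at the saddle point, and what comes back? The 12.5 kcal/mol of electronic energy to distort partner A, the 8.1 kcal/mol of electronic energy to distort partner B and the electronic interaction energy of -14.8 kcal/mol between them add up to the barrier of 5.8 kcal/mol in electronic energy above the separated molecules at B3LYP-D3(BJ)/def2-SVP in the gas phase. Across the whole step, you are looking at a reaction energy that comes to -76.8 kcal/mol in electronic energy between the separate, relaxed molecules of the two sides at ωB97M-V/def2-TZVP//B3LYP-D3(BJ)/def2-SVP in the gas phase.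

So how high is the barrier, once you ask several methods on the same geometries? The barrier in electronic energy above the separated molecules in the gas phase, always with the saddle point and the minima on both sides as optimised at B3LYP-D3(BJ)/def2-SVP, comes to 5.8 kcal/mol at B3LYP-D3(BJ)/def2-SVP, 7.5 kcal/mol at M06-2X/6-311+G(d,p), 5.2 kcal/mol at PBE0-D3(BJ)/def2-SVP, 7.4 kcal/mol at PBE0-D3(BJ)/def2-TZVP and 9.1 kcal/mol at ωB97M-V/def2-TZVP. The blind forecast of 12.0 kcal/mol for the barrier in electronic energy above the separated molecules at ωB97M-V/def2-TZVP//B3LYP-D3(BJ)/def2-SVP in the gas phase lies 2.9 kcal/mol over the calculated value.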